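`C=[C:6]=[N:1][C:5](C)(N)[O:9]C`

Three groups sit on C5 of `C=[C:6]=[N:1][C:5](C)(N)[O:9]C` beside N1: a methyl group, an amino group and a methoxy group, whose oxygen is O9 and whose own methyl group stays on that oxygen. C5 is thus a saturated carbon bearing four different groups. Next to it stands N1, which carries no hydrogen and links C5 to a cumulated chain. C6, the middle atom of that chain, has a double bond to N1 on one side and a double bond to a terminal methylene carbon on the other, and it bears no other atom. The molecule is a ketenimine with this substituted carbon on its nitrogen. The step as drawn is `C=[C:6]=[N:1][C:5](C)(N)[O:9]C>>C=[C:6](/[N:1]=[C:5](\C)N)[O:9]C`. Its class: steps of two public data sets, computed anew, in which bonds between the same elements form, break and change their order in the same pattern.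

One molecule enters and one leaves, and the two are isomers. No hydrogen changes its place. Four bonds change, all among the atoms C5, N1, C6 and O9. C6-O9 forms and C5-O9 breaks, which takes the methoxy group from one carbon to the other across N1. C6-N1 drops to a single bond, and C5-N1 rises to a double bond. At the saddle point, C5, N1, C6 and O9 form a ring of four atoms. In the product, C6 bears the methoxy group, the methylene carbon and N1, while C5 bears the methyl group, the amino group and N1, now through its new double bond. The double bond from C6 to the methylene carbon stands in both structures, and it is outside the list of changing bonds.

Gas phase, electronic energies, barriers from the minimum at the reactant end of the path; the geometries come from B3LYP-D3(BJ)/def2-SVP. -0.4 kcal/mol: by so much this step's barrier moves from B3LYP/def2-SVP, 34.6 kcal/mol, to B3LYP-D3(BJ)/def2-SVP, 34.2 kcal/mol. The 72 steps of its class computed alike show -0.7 kcal/mol in the median for that change, eight of ten between -1.3 kcal/mol and -0.2 kcal/mol: this step lies inside that span. In eight of ten or more of these steps the class's median, added to the barrier at B3LYP/def2-SVP, gave the barrier at B3LYP-D3(BJ)/def2-SVP to within 0.6 kcal/mol: on a next step of the class computed alike allow for that much. For this step the sum is 33.9 kcal/mol and the barrier at B3LYP-D3(BJ)/def2-SVP 34.2 kcal/mol: 0.3 kcal/mol apart, within the allowance; taken as it is, the barrier at B3LYP/def2-SVP misses that at B3LYP-D3(BJ)/def2-SVP by 0.4 kcal/mol; this step is one of the 72 steps counted.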